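Take nothing on trust, and begin with what is drawn. The reactant is `CN(C)C(=O)[C:5]1=[CH:2][CH2:8][O:6][S@:9](=O)[CH2:4]1`, a six-membered ring of C5, C2, C8, O6, S9 and C4. C5 carries the dimethylamide group and is joined to C2 by the one carbon-carbon double bond of the ring. C2 bears a single hydrogen. C8 is a methylene group between C2 and O6. C4 is a methylene group between C5 and S9, so the dimethylamide group stands next to the carbon that holds sulfur. S9 is bonded to O6 and C4 in the ring, and it carries a second oxygen outside the ring.

The full change as drawn is `CN(C)C(=O)[C:5]1=[CH:2][CH2:8][O:6][S@:9](=O)[CH2:4]1>>CN(C)C(=O)[C:5]([CH:2]=[CH2:8])=[CH2:4].O=[S:9]=[O:6]`. The step drawn here, read from left to right, is a retro-hetero-Diels-Alder loss of sulfur dioxide from a sultine to a diene.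

Now compare the two sides, atom by atom. Two bonds break: C4-S9 and C8-O6. The ring is gone on the right, and its six atoms are shared out between two molecules. C4, C5, C2 and C8 stay together as the carbon chain of the diene, with the dimethylamide group still on C5. S9 keeps O6 and its second oxygen. In the drawing, C5-C2 drops to a single bond, C4-C5 and C2-C8 rise to double bonds, and O6-S9 rises to a double bond.

A drawing carries no energies, so the terms need pinning down. What follows is electronic energy at B3LYP-D3(BJ)/def2-SVP in the gas phase wherever nothing else is named, with each barrier counted from the minimum at the reactant end of the path. Likewise, by bond order is meant the Wiberg bond order in the IAO basis, by charge the IAO charge.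

Start with the two bonds that break. How long are C4-S9 and C8-O6 at the foot of the stretch? At 1% of the stretch of the path in which the bonds change the electronic energy at B3LYP-D3(BJ)/def2-SVP in the gas phase is 5.4 kcal/mol above the minimum at the reactant end of the path, with C4-S9 at 1.92 Å (bond order 0.79), C8-O6 at 1.45 Å (0.92).

Where does the transition state lie? The transition state comes at 41% of the stretch of the path in which the bonds change.

What do C4-S9 and C8-O6 measure at that saddle point? At 41% of the stretch of the path in which the bonds change the electronic energy at B3LYP-D3(BJ)/def2-SVP in the gas phase is 23.3 kcal/mol above the minimum at the reactant end of the path, with C4-S9 at 2.29 Å (bond order 0.41), C8-O6 at 1.99 Å (0.38).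

How high does the saddle point stand? The calculation finds a 23.3 kcal/mol barrier in electronic energy above the minimum at the reactant end of the path at B3LYP-D3(BJ)/def2-SVP in the gas phase. Beside it stands a 27.3 kcal/mol barrier in electronic energy above the minimum at the reactant end of the path at ωB97M-V/def2-TZVP//B3LYP-D3(BJ)/def2-SVP in the gas phase.

How far have the bond changes come at the saddle point? Judged by how far the bond changes have come at the transition state, 56% on average (under 40% early, over 60% late), the transition state is central; the per cent of the stretch says where it lies on the way, which is another measure. Along the path the bonds change in one stage.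

And past the saddle point, what do C4-S9 and C8-O6 measure? At 99% of the stretch of the path in which the bonds change the electronic energy at B3LYP-D3(BJ)/def2-SVP in the gas phase is 13.5 kcal/mol above the minimum at the reactant end of the path, with C4-S9 at 2.86 Å (bond order 0.07), C8-O6 at 2.83 Å (0.03). At 99% of that stretch the path is not yet at its end: the energy there lies 4.8 kcal/mol above the minimum at the product end of the path. Computed for the whole step is a reaction energy of 8.7 kcal/mol in electronic energy between the minima at the two ends of the path at B3LYP-D3(BJ)/def2-SVP in the gas phase. The def2-SVP basis is too small for the bonds of oxidised sulfur. This step's reaction energy is better taken from ωB97M-V/def2-TZVP, which on the same geometries gives +4.6 kcal/mol.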